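`C[C:2](=O)[O:4]/[CH:9]=[N:8]/c1ccc(Cl)cc1>>C[C:2](=O)[N:8](c1ccc(Cl)cc1)[CH:9]=[O:4]`

`CC(C)/[N:8]=[CH:9]/[O:4][C:2](C)=O>>CC(C)[N:8]([C:2](C)=O)[CH:9]=[O:4]`

Read from left to right, both reactions drawn here are of one class: each is a Mumm rearrangement.

The single change between the two starting materials is the group on N8: the 4-chlorophenyl member has a benzene ring bonded to N8, with chlorine on the ring carbon opposite that bond, and the isopropyl member has a three-carbon group bonded to N8 through its central carbon. The rest of the drawing is shared. Each reactant has an acetyl group whose carbonyl carbon, C2, is bonded to oxygen O4. O4 is bonded in turn to C9, a carbon that bears one hydrogen and a double bond to N8. The chain therefore runs C2, O4, C9, N8, with the acetyl carbon at one end and the nitrogen at the other. In both reactions the acetyl group passes from oxygen to nitrogen: N8-C2 forms and O4-C2 breaks. C9-O4 rises to a double bond, and C9-N8 drops to a single bond. The changed group sits directly on N8, a reacting atom and the one that receives the new bond to C2. Each product is an imide, with N8 bearing the acetyl group, a formyl group made up of C9 and O4, and the member's own group.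

At 1.0 kcal/mol or less a gap counts as too close to call; for either member a barrier is the height above the reactant at its lowest located minimum; no structure is optimised anew for either level: the geometries are those of B3LYP-D3(BJ)/def2-SVP; the kind of energy and the medium stay the same throughout: electronic energy, in the gas phase.

The 4-chlorophenyl member's barrier stands at 24.5 kcal/mol and the isopropyl member's at 25.6 kcal/mol at B3LYP/def2-SVP; the gap is 1.1 kcal/mol, and the lower barrier is the 4-chlorophenyl member's.

For the 4-chlorophenyl member the barrier at B3LYP-D3(BJ)/def2-SVP is 22.6 kcal/mol, for the isopropyl member it is 23.5 kcal/mol; the gap, 0.9 kcal/mol, is too close to call.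

Between B3LYP/def2-SVP and B3LYP-D3(BJ)/def2-SVP the two barriers move by -1.9 kcal/mol (the 4-chlorophenyl member) and -2.1 kcal/mol (the isopropyl member); the isopropyl member's barrier less the 4-chlorophenyl member's makes a gap of +1.1 kcal/mol before the change and of +0.9 kcal/mol after, a move of 0.2 kcal/mol.

Across 136 counted pairs of 109 reactions in this class, a barrier's move has a median size of 1.3 kcal/mol, a gap's move one of 0.6 kcal/mol, and eight of ten gaps move by no more than 1.4 kcal/mol; the order that is called at B3LYP/def2-SVP, in 92 pairs, stands at B3LYP-D3(BJ)/def2-SVP in 67, is turned round in none and is too close to call in 25; this pair is among those counted.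

With a further pair of the class in view, take the gap at B3LYP/def2-SVP as the estimate of the gap at B3LYP-D3(BJ)/def2-SVP, usually to within 1.4 kcal/mol; a single barrier is another matter: its median move, 1.3 kcal/mol, is at least twice the gap's, 0.6 kcal/mol; the 1.4 kcal/mol comes from the spread of the gaps' moves and says nothing of the error of either level.

With 0.2 kcal/mol, the move of this pair's gap lies within the allowance of 1.4 kcal/mol; the pair's order, called at B3LYP/def2-SVP, comes too close to call at B3LYP-D3(BJ)/def2-SVP.

How often such an estimate holds was counted on some computed cases of the class; for further cases it may hold less often.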